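`N#CC[C:3]([CH2:7][O:2][CH:9]=[CH2:1])=[CH2:5]`

Six atoms make up the ring in which the bonds change: read along the chain, they are C1, C9, O2, C7, C3 and C5, and at the transition state this ring is a chair. The reactant is `N#CC[C:3]([CH2:7][O:2][CH:9]=[CH2:1])=[CH2:5]`, an open-chain ether. Its oxygen, O2, joins two carbon fragments. On one side stands a vinyl group, with C9 bound to O2 and C1 as its terminal methylene. On the other side stands the methylene C7, which is bound to C3. C3 is an alkene carbon: it carries C7, the terminal methylene C5 through a double bond, and a cyanomethyl group. That cyanomethyl group is the one substituent on the six atoms; C1, C5, C7 and C9 carry hydrogen alone, and O2 carries none. The cyano group stands one carbon away from C3, outside the ring, and its atoms take no part in the bond changes.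

In the reaction, C1-C5 forms, joining the two terminal methylene carbons, and O2-C7 breaks, which separates the oxygen from C7. In the same step, C9-O2 rises to a double bond and C7-C3 rises to a double bond, and C1-C9 drops to a single bond and C3-C5 drops to a single bond.

The product is `N#CC[C:3](=[CH2:7])[CH2:5][CH2:1][CH:9]=[O:2]`, an open-chain aldehyde that keeps the cyano group. C9 is the aldehyde carbon, and O2 is its carbonyl oxygen. C1 and C5 are now adjacent methylene groups in the chain that links C9 to C3. C7 is now a terminal methylene, double-bonded to C3. C3 carries the cyanomethyl group in the product as well, and it remains an alkene carbon.

55 reactions that we have computed ourselves make up a card of this reaction's class: each, as drawn, a Claisen-type [3,3]-sigmatropic rearrangement of an allyl vinyl or allyl aryl ether, sulfide or amine, each with a path that joins its two ends; all of them are computed here along the path that passes through a chair-shaped saddle point, and start from a 5-substituted allyl vinyl ether. At ωB97M-V/def2-TZVP//B3LYP-D3(BJ)/def2-SVP in the gas phase, all energies are electronic; a barrier counts from the minimum at the reactant end of the path. The card's median barrier is 30.3 kcal/mol, and eight of ten of its barriers lie between 26.8 kcal/mol and 32.8 kcal/mol. The card's test on itself: each member is left out in turn and given the median of the others; the mean absolute error is 1.9 kcal/mol, and 62% of the estimates lie within two kcal/mol. For this reaction the estimate, the median of the other members, is 30.3 kcal/mol. The calculation gives a barrier of 31.9 kcal/mol. This barrier lies inside the span in which eight of ten of the card's barriers lie. The estimate came out 1.6 kcal/mol too low, a miss about as large as the card's mean error of 1.9 kcal/mol. At the saddle point, for C1-C5 the card's middle eight tenths run from 2.24 Å to 2.38 Å, the card's estimate is 2.33 Å, the calculated length 2.33 Å; for O2-C7 the card's middle eight tenths run from 1.82 Å to 1.93 Å, the card's estimate is 1.90 Å, the calculated length 1.90 Å. The saddle point is central, judged by how far the bond changes have come.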